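`O=[C:9]=[CH:3]Br.CC(C)(C)OC[CH:1]=[O:5]`

Bromine sits on C3, the terminal carbon of the ketene `O=[C:9]=[CH:3]Br`. Its neighbour C9 carries only the ketene oxygen. In the aldehyde `CC(C)(C)OC[CH:1]=[O:5]`, C1 is doubly bonded to O5 and carries a hydrogen and the tert-butoxymethyl group. C3-C1 and C9-O5 form. C3-C9 drops to a single bond, and C1-O5 drops to a single bond too. The product `CC(C)(C)OC[C@H]1OC(=O)[C@H]1Br` holds a four-membered ring.

How high should the climb be, and how much energy should the step release? The forecaster reasoned that the bromine on C3 would make the ketene more electrophilic and reduce the barrier. It thought that the tert-butoxymethyl group would keep the aldehyde carbonyl reasonably nucleophilic. The forecaster concluded that an uncatalysed addition of this kind should keep a barrier in its usual range, reduced by the halogen. The forecaster argued that two pi bonds would give way to two new single bonds, and it expected a strong release of energy. It expected the four-membered ring to take back part of that gain.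

So what does the calculation say? Unless something else is named, an energy here is an electronic energy at ωB97M-V/def2-TZVP on geometries from B3LYP-D3(BJ)/def2-SVP in the gas phase, and a barrier is counted from the separated molecules. For the saddle point it gives a 17.6 kcal/mol barrier in electronic energy above the separated molecules at ωB97M-V/def2-TZVP//B3LYP-D3(BJ)/def2-SVP in the gas phase. The blind forecast of 29.0 kcal/mol for the barrier in electronic energy above the separated molecules at ωB97M-V/def2-TZVP//B3LYP-D3(BJ)/def2-SVP in the gas phase came out 11.4 kcal/mol too high. The computed step as a whole comes to a -38.3 kcal/mol reaction energy in electronic energy between the separate, relaxed molecules of the two sides at ωB97M-V/def2-TZVP//B3LYP-D3(BJ)/def2-SVP in the gas phase. The blind forecast of -27.0 kcal/mol for the reaction energy in electronic energy between the separate, relaxed molecules of the two sides at ωB97M-V/def2-TZVP//B3LYP-D3(BJ)/def2-SVP in the gas phase came out 11.3 kcal/mol too high.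

What does the climb become in other kinds of energy? Zero-point energy brings it to a 19.0 kcal/mol barrier in electronic energy with zero-point energy above the separated molecules at ωB97M-V/def2-TZVP//B3LYP-D3(BJ)/def2-SVP in the gas phase. Counted as enthalpy, the climb comes to an 18.5 kcal/mol barrier in enthalpy above the separated molecules at ωB97M-V/def2-TZVP//B3LYP-D3(BJ)/def2-SVP in the gas phase. The free energy then gives a 31.6 kcal/mol barrier in free energy (harmonic, 1 atm) above the separated molecules at ωB97M-V/def2-TZVP//B3LYP-D3(BJ)/def2-SVP in the gas phase. The treatment of the low modes gives a 32.6 kcal/mol barrier in free energy (low modes after Grimme, 1 atm) above the separated molecules at ωB97M-V/def2-TZVP//B3LYP-D3(BJ)/def2-SVP in the gas phase.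

The standard state of a free energy for dissolved species is a unit molar concentration of every species. On that footing the harmonic treatment gives a 29.7 kcal/mol barrier in free energy (harmonic, 1 M) above the separated molecules at ωB97M-V/def2-TZVP//B3LYP-D3(BJ)/def2-SVP in the gas phase, and the low-mode treatment gives a 30.7 kcal/mol barrier in free energy (low modes after Grimme, 1 M) above the separated molecules at ωB97M-V/def2-TZVP//B3LYP-D3(BJ)/def2-SVP in the gas phase.

What do other levels give on the same geometries? Keeping the structures of the saddle point and of the minima on both sides as B3LYP-D3(BJ)/def2-SVP gave them, the barrier in electronic energy above the separated molecules in the gas phase is 13.6 kcal/mol at B3LYP-D3(BJ)/def2-SVP, 16.4 kcal/mol at B3LYP-D3(BJ)/def2-TZVP, 11.9 kcal/mol at PBE0-D3(BJ)/def2-SVP, 17.9 kcal/mol at ωB97X-D/def2-SVP and 17.6 kcal/mol at ωB97M-V/def2-TZVP. For the basis set, set against B3LYP-D3(BJ)/def2-SVP, B3LYP-D3(BJ)/def2-TZVP//B3LYP-D3(BJ)/def2-SVP raises the barrier, counted from the separated molecules, by 2.8 kcal/mol, both in electronic energy in the gas phase. Two other functionals remain on the small basis: set against B3LYP-D3(BJ)/def2-SVP, PBE0-D3(BJ)/def2-SVP//B3LYP-D3(BJ)/def2-SVP lowers the barrier, counted from the separated molecules, by 1.8 kcal/mol, both in electronic energy in the gas phase; set against B3LYP-D3(BJ)/def2-SVP, ωB97X-D/def2-SVP//B3LYP-D3(BJ)/def2-SVP raises the barrier, counted from the separated molecules, by 4.2 kcal/mol, both in electronic energy in the gas phase.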